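`C=C[C:7]#[N+:6][O-:2].CO[C:1]#[CH:5]`

Notes on this pair, for later. C7 holds the group that varies, C1 holds a methoxy group, and C5 holds a hydrogen. Drawn out for the vinyl member: `C=C[C:7]#[N+:6][O-:2].CO[C:1]#[CH:5]>>C=C[c:7]1[n:6][o:2][cH:5][c:1]1OC`. The nitrile oxide here is `C=C[C:7]#[N+:6][O-:2]` and the alkyne is `[CH:5]#[C:1]OC`. The other member swaps the vinyl group for an isopropyl group, giving `CC(C)[C:7]#[N+:6][O-:2]`, and the alkyne stays as it is. C7-C1 forms and O2-C5 forms, which closes the ring of `C=C[c:7]1[n:6][o:2][cH:5][c:1]1OC`. The change therefore sits right on C7, an atom that gains a bond.

The forecaster reasoned that the methoxy group would raise the alkyne's occupied orbital and that this orbital would pair with the empty orbital of the nitrile oxide. A vinyl group on C7 should extend the conjugation and should lower that empty orbital. It should also stabilise the partial radical or cationic character expected at C7. The forecaster argued that the isopropyl group would give no electronic help. The forecaster concluded that the vinyl member would have the lower barrier. The forecaster reasoned that the gap would come from one conjugating group on a reacting atom, and it guessed a figure for it.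

The level is ωB97M-V/def2-TZVP//B3LYP-D3(BJ)/def2-SVP in the gas phase, the energies are given in electronic energy and a barrier is counted from the separated molecules, unless something else is named. The blind forecast that the vinyl member would have the lower barrier does not hold: the barrier in electronic energy above the separated molecules at ωB97M-V/def2-TZVP//B3LYP-D3(BJ)/def2-SVP in the gas phase for the vinyl member, 16.0 kcal/mol, is higher than that for the isopropyl member, 14.6 kcal/mol. On the size of the gap, the blind forecast of 2.5 kcal/mol for the gap by which the vinyl member would lie below the other, both barriers taken in electronic energy above the separated molecules at ωB97M-V/def2-TZVP//B3LYP-D3(BJ)/def2-SVP in the gas phase, came out 3.9 kcal/mol too large. Stated as one difference from member to member, the barrier in electronic energy above the separated molecules at ωB97M-V/def2-TZVP//B3LYP-D3(BJ)/def2-SVP in the gas phase of the vinyl member lies 1.4 kcal/mol above that of the isopropyl member.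

Now the transition states. The changed group sits on C7. The bond to ask about is C7-C1, then O2-C5, then how evenly the two move. Bond orders are Wiberg bond orders in the IAO basis, at B3LYP-D3(BJ)/def2-SVP. The two members are about the same in the C7-C1 distance, the O2-C5 distance, the mean share of their change in bond order that the two forming bonds have made and the synchronicity, all at the transition state. As for the position on the path, the transition state is early in both members.

Where does the step end? At the product end, the reaction energy in electronic energy between the separate, relaxed molecules of the two sides at ωB97M-V/def2-TZVP//B3LYP-D3(BJ)/def2-SVP in the gas phase for the isopropyl member, -87.4 kcal/mol, and that for the vinyl member, -87.7 kcal/mol, are about the same.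

One last comparison, for the method that gave the geometries: the barrier in electronic energy above the separated molecules at B3LYP-D3(BJ)/def2-SVP in the gas phase for the isopropyl member, 9.8 kcal/mol, is lower than that for the vinyl member, 11.3 kcal/mol.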